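A model answer opens with the bonds that form and break, and these are read from the step as drawn: `[CuH:1]<-1(<-[CH2:3]=[CH:2]1Cn1n(c(c2cc([N+]([O-])=O)ccc12)=O)Cc1ccccc1)<-[C]1N(CCN1c1c(cc(cc1C)C)C)c1c(C)cc(cc1C)C>>[Cu:1](<-[C]1N(CCN1c1c(C)cc(cc1C)C)c1c(C)cc(C)cc1C)[CH2:3][CH2:2]Cn1c2ccc(cc2c(n1Cc1ccccc1)=O)[N+]([O-])=O`. In the drawing C2-H1 forms, and Cu1-H1 and Cu1-C2 break. What happens here is an insertion of an alkene into a copper-hydrogen bond that leaves copper on the end carbon. Before any energy is weighed, the candidate reads the drawing with care, starting at the metal. Arrows in the drawing mark atoms through which ligands lend electrons to the metal, and neighbouring carbons with arrows are held side-on as one unit. In the starting complex Cu1 bears the hydrogen H1 by a direct bond, and it holds the alkene C2-C3 as its side-on partner. The ligands on Cu1 at the start include a dimesityl imidazolidinylidene carbene. That carbene carbon sits in a saturated five-membered ring, between the ring nitrogens. C3 is the terminal carbon of the alkene and C2 is its inner carbon. C2 carries a methylene group, and that group ends in a fused bicyclic ring system with a nitro group, a ring carbonyl and a benzyl group. In the product form Cu1 stays bonded to C3, the former H1 sits on C2, and the carbene remains on the metal. Both geometries and energies were obtained with OrbMol v2, a neural network potential; it was trained to reproduce ωB97M-V/def2-TZVPD, and geometries and energies carry a correction from a small network, which learned at that level from related steps but from none that leave copper on the end carbon. The drawing leaves some questions open. Which way round does the alkene add to the copper-hydrogen bond? The direction of addition was set by the drawing and not chosen by the calculation, and the direction that puts Cu1 on C2 is not told here. Does another group of the molecule take part? No other reactive group of the molecule was tried. Which spin state holds? The complex was computed as a singlet at all three points. The shape can now be followed along the step, beginning with the bonds at the metal. Cu1-H1 goes from 1.57 Å in the reactant form to 1.61 Å at the saddle. Cu1-C2 is 2.04 Å in the reactant form and 2.03 Å at the saddle. The alkene unit and the new bond complete the picture. C2-C3 runs from 1.38 Å in the reactant form to 1.44 Å at the transition state. At the transition state C2-H1 comes to 1.58 Å. No bond lengths are quoted for the end, as too few were checked. Turning to the energies, the reference comes first. Gas-phase electronic energy is meant, counted from the starting minimum. The ascent to the transition state costs a 13.9 kcal/mol barrier. One initial conformer underlies the barrier. The second minimum sits 20.0 kcal/mol below the first. Together these values give 33.9 kcal/mol for the reverse step. Zero-point energy is not part of the electronic energies, while a hydrogen moves in this step. The answer closes with its boundary. The remaining steps of the cycle were not computed.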